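`[H]/N=[C:2](N=C)/[C:4]([OH:6])=[CH:3]\O`

Student: How high is the barrier when the amidine carbon C2 moves from C4 to C3 in `[H]/N=[C:2](N=C)/[C:4]([OH:6])=[CH:3]\O`, and what does the saddle point look like?

Tutor: Let us begin where a forecaster began who had only the drawn structures. The forecaster pictured the step as the walk of a carbon substituent from one end of a carbon-carbon double bond to the other. It reasoned that the double bond and the enol would be given up and that a divalent carbon would be left at C4. Such a change should cost a great deal of energy, the forecaster thought. The hydroxyl oxygen O6 was expected to hand its lone pair to the emerging carbene centre, and that should take something off the price. The forecaster also assumed that the reverse shift would need a barrier of its own, so that the forward climb should hold the whole energy of reaction and that extra amount on top. From the same cost the forecaster inferred that the saddle point should look like the product. The new bond from C2 to C3 was expected to be fairly short by then, while the old bond from C2 to C4 should be considerably stretched.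

Before the numbers, read the drawing once yourself. The labelled reaction is `[H]/N=[C:2](N=C)/[C:4]([OH:6])=[CH:3]\O>>[H]/N=[C:2](\N=C)[CH:3](O)/[C-:4]=[O+:6]/[H]`. C2 carries the imine nitrogen and the second nitrogen of the amidine unit. C4 bears the hydroxyl group with O6, and C3 bears the other hydroxyl group and a hydrogen. C2-C3 forms, and C4-C2 breaks. C2, C3 and C4 are the reacting atoms, and they make a ring of three atoms at the transition state. In the product `[H]/N=[C:2](\N=C)[CH:3](O)/[C-:4]=[O+:6]/[H]` C3 has four single bonds, and C4 keeps only two neighbours, C3 and O6.

Now the geometry. At its start the migrating bond appears as C4-C2 measuring 1.46 Å at the reactant end of the path. The optimised saddle point has C2-C3 measuring 1.87 Å at the transition state. On that distance, the forecast of 1.80 Å for C2-C3 is 0.07 Å shorter than the calculated value and counts as a hit. The departing bond shows up as C4-C2 measuring 1.96 Å. The forecast of 1.95 Å for C4-C2 is 0.01 Å shorter than the calculated value and counts as a hit. When the walk is over, the new bond is found as C2-C3 measuring 1.52 Å at the product end of the path.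

Lengths alone tell only part of how far a bond has come. A word on definitions: the bond orders are of Wiberg's kind, in the IAO basis and the charges are IAO charges, at B3LYP-D3(BJ)/def2-SVP. In the three-membered ring the calculation finds a bond order of 0.49 for C2-C3 at the transition state and a bond order of 0.40 for C4-C2. In terms of progress, C2-C3 has made 51% of its change in bond order, and C4-C2 has made 64% of its change in bond order. For the pair, the two forming and breaking bonds have made 58% of their change in bond order on average. The same analysis yields a synchronicity of 0.89 at the transition state, and along the path the bonds change in one stage. As to where on the path the saddle point lies, the blind forecast that the transition state would be late does not hold: this is a central transition state.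

The two bonds around C4 that stay in place are worth a look as well. They come out with a bond order of 1.21 for C4-O6 at the transition state and a bond order of 1.21 for C4-C3. The charge on the future carbene carbon goes from 0.03 e on C4 at the reactant end of the path to -0.10 e on C4 at the transition state.

That leaves your question about the height. A convention is needed here: barriers are counted from the minimum at the reactant end of the path; unless something else is named they are given in electronic energy, in the gas phase, at ωB97M-V/def2-TZVP//B3LYP-D3(BJ)/def2-SVP. The two ends of the path are separated by a reaction energy of 48.1 kcal/mol in electronic energy between the minima at the two ends of the path at ωB97M-V/def2-TZVP//B3LYP-D3(BJ)/def2-SVP in the gas phase. For the climb itself the computation arrives at a barrier in electronic energy above the minimum at the reactant end of the path at ωB97M-V/def2-TZVP//B3LYP-D3(BJ)/def2-SVP in the gas phase that comes to 70.9 kcal/mol. Set against that figure, the blind forecast of 62.0 kcal/mol for the barrier in electronic energy above the minimum at the reactant end of the path at ωB97M-V/def2-TZVP//B3LYP-D3(BJ)/def2-SVP in the gas phase lies 8.9 kcal/mol under the calculated value.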